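Looking at the two structures on the board, the forecaster thought at once of a bimolecular elimination in the anti shape. We write it out with labels, `C[S-:7].C[C@H:1]([CH3:8])[Cl:6]>>C[SH:7].C[CH:1]=[CH2:8].[Cl-:6]`, and name the players: partner A is `C[S-:7]`, which bears S7, and partner B is `C[CH:1]([CH3:8])[Cl:6]`, which bears C1, H8, Cl6 and C8. Reading the drawing alone, S7-H8 forms, H8-C8 breaks, C1-Cl6 breaks, and propene and chloride are left beside the thiol.

Let us retell the reasoning that came next. The forecaster judged the sulfur anion to be a soft base of moderate strength, one that would not pull the hydrogen across before the leaving group responds. The forecaster thought that the chloride would leave only moderately well from the carbon that bears it. It reasoned that the anion in the complex would pay a cost of desolvation that partly offsets its approach, so the climb from the complex should be of middling height. The carbon-chlorine bond was expected to be stretched yet still holding at the top. The sulfur-hydrogen contact should still be long there, with the transfer of the hydrogen under way and unfinished. The forecaster concluded that the saddle point would be central between the complex and the products.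

Now we turn to the optimised saddle point, and we start where the base meets the hydrogen. At the product end of the path the finished thiol has an S7-H8 distance of 1.35 Å at the product end of the path. On the way there the structure shows an S7-H8 distance of 1.94 Å at the transition state. The forecast of 1.62 Å for S7-H8 was 0.32 Å too short.

The hydrogen's old bond comes next on the board. We find an H8-C8 distance of 1.10 Å at the reactant end of the path and then an H8-C8 distance of 1.21 Å at the transition state.

Then the leaving group. The chloride begins with a C1-Cl6 distance of 1.87 Å at the reactant end of the path, and the saddle point has a C1-Cl6 distance of 2.62 Å at the transition state. On this length, the forecast of 2.30 Å for C1-Cl6 was 0.32 Å too short.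

Lengths are one ruler; how far has each bond come by the other one? A word on terms: by bond order is meant the Wiberg bond order in the IAO basis, by charge the IAO charge, at B3LYP-D3(BJ)/ma-def2-SVP (with p functions on hydrogen). On that ruler S7-H8 stands at 26% of its change in bond order at the transition state, and H8-C8 stands at 30% of its change in bond order. For the leaving group, C1-Cl6 stands at 74% of its change in bond order. The carbon-carbon bond between them carries a C8-C1 bond order of 1.31. The charges belong on the board beside this, each with its starting value. The calculation has Cl6 with a charge of -0.23 e at the reactant end of the path and Cl6 with a charge of -0.80 e at the transition state. For the base we write S7 with a charge of -0.89 e at the reactant end of the path and S7 with a charge of -0.58 e at the transition state. As for the sequence, along the path C1-Cl6 changes before S7-H8, and along the path H8-C8 and S7-H8 change together. On average the three forming and breaking bonds stand at 43% of their change in bond order at the transition state. Where the saddle point lies between the two ends: the blind forecast that the transition state would be central holds: the saddle point is central.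

What does it cost to get there? Our convention for the energies: unless something else is named, an energy here is a free energy (low modes after Grimme, 1 M) at ωB97M-V/def2-TZVP on geometries from B3LYP-D3(BJ)/ma-def2-SVP (with p functions on hydrogen) in a conductor-like polarizable continuum model of acetonitrile, and a barrier is counted from the complex of the two partners; the geometries were optimised in that medium too. We split the cost between the partners. The electronic distortion energy of partner A at B3LYP-D3(BJ)/ma-def2-SVP (with p functions on hydrogen) in a conductor-like polarizable continuum model of acetonitrile, 0.2 kcal/mol, is smaller than that of partner B, 23.5 kcal/mol. Against that stands an electronic interaction energy of -12.8 kcal/mol between the two distorted partners at the transition state at B3LYP-D3(BJ)/ma-def2-SVP (with p functions on hydrogen) in a conductor-like polarizable continuum model of acetonitrile. Across the whole step the computed path has a reaction energy of -14.8 kcal/mol in free energy (low modes after Grimme, 1 M) between the minima at the two ends of the path at ωB97M-V/def2-TZVP//B3LYP-D3(BJ)/ma-def2-SVP (with p functions on hydrogen) in a conductor-like polarizable continuum model of acetonitrile. The climb itself comes out as a barrier of 22.1 kcal/mol in free energy (low modes after Grimme, 1 M) above the complex of the two partners at ωB97M-V/def2-TZVP//B3LYP-D3(BJ)/ma-def2-SVP (with p functions on hydrogen) in a conductor-like polarizable continuum model of acetonitrile. The blind forecast of 21.0 kcal/mol for the barrier in free energy (low modes after Grimme, 1 M) above the complex of the two partners at ωB97M-V/def2-TZVP//B3LYP-D3(BJ)/ma-def2-SVP (with p functions on hydrogen) in a conductor-like polarizable continuum model of acetonitrile was 1.1 kcal/mol too low, which counts as a hit.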